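Which bonds must be made and which broken, atom by atom, in `O=[c:5]1[o:3][c:9](-c2cc(F)cc(F)c2)[n:7][s:2]1>>O=[C:5]=[O:3].Fc1cc(F)cc([C:9]#[N+:7][S-:2])c1`? Two bonds break, C9-O3 and S2-C5, and no new bond forms as drawn. The ring of the reactant has five atoms, and it opens. On the product side C5-O3 stands as a double bond and C9-N7 as a triple bond, with a formal positive charge on N7 and a formal negative charge on S2. As drawn, from left to right, this step is a loss of carbon dioxide from a 1,3,4-oxathiazol-2-one to a nitrile sulfide.

A sceptic wants to pin down what is meant before accepting any talk of "the barrier" of this step. What has to be known? Which kind of energy is meant, and from which zero is it counted? One saddle point can carry several honest numbers, and each has to be read on its own terms.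

What follows is electronic energy at ωB97M-V/def2-TZVP on geometries from B3LYP-D3(BJ)/def2-SVP in the gas phase wherever nothing else is named, with each barrier counted from the reactant at its lowest located minimum. On that footing the saddle point stands as a 43.3 kcal/mol barrier in electronic energy above the reactant at its lowest located minimum at ωB97M-V/def2-TZVP//B3LYP-D3(BJ)/def2-SVP in the gas phase.

Is that bare electronic height the whole story? The next term to ask about is the vibrational one. Zero-point energy is the vibrational energy that a molecule keeps even in its lowest state. With that term added, the calculation has a 41.2 kcal/mol barrier in electronic energy with zero-point energy above the reactant at its lowest located minimum at ωB97M-V/def2-TZVP//B3LYP-D3(BJ)/def2-SVP in the gas phase. What happens once heat enters? Enthalpy brings a 41.7 kcal/mol barrier in enthalpy above the reactant at its lowest located minimum at ωB97M-V/def2-TZVP//B3LYP-D3(BJ)/def2-SVP in the gas phase. Free energy comes next, and its harmonic form brings a 40.0 kcal/mol barrier in free energy (harmonic, 1 atm) above the reactant at its lowest located minimum at ωB97M-V/def2-TZVP//B3LYP-D3(BJ)/def2-SVP in the gas phase. Does the treatment of the low modes matter? A different handling of those modes brings a 40.4 kcal/mol barrier in free energy (low modes after Grimme, 1 atm) above the reactant at its lowest located minimum at ωB97M-V/def2-TZVP//B3LYP-D3(BJ)/def2-SVP in the gas phase. And the standard state? Moving to the other one, the harmonic form has a 40.0 kcal/mol barrier in free energy (harmonic, 1 M) above the reactant at its lowest located minimum at ωB97M-V/def2-TZVP//B3LYP-D3(BJ)/def2-SVP in the gas phase, and the low-mode form has a 40.4 kcal/mol barrier in free energy (low modes after Grimme, 1 M) above the reactant at its lowest located minimum at ωB97M-V/def2-TZVP//B3LYP-D3(BJ)/def2-SVP in the gas phase.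

One question is still open: from where is all this counted? Every number so far starts from the reactant at its lowest located minimum. The path itself also has a minimum at its reactant end, and that is a starting point of its own. Counted from it, the calculation has a 43.3 kcal/mol barrier in electronic energy above the minimum at the reactant end of the path at ωB97M-V/def2-TZVP//B3LYP-D3(BJ)/def2-SVP in the gas phase.

And where does the step lead, once the saddle point is passed? The path shows a reaction energy of 18.4 kcal/mol in electronic energy between the minima at the two ends of the path at ωB97M-V/def2-TZVP//B3LYP-D3(BJ)/def2-SVP in the gas phase. The calculation also holds a reaction energy of 9.0 kcal/mol in electronic energy between the minima at the two ends of the path at B3LYP-D3(BJ)/def2-SVP in the gas phase.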